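I start from the drawing: `CO[B-:4](OC)([CH2:1]OC(C)=O)[O:5][OH:8]>>CO[B-:4](OC)([O:5][CH2:1]OC(C)=O)[OH:8]`. Boron B4 is formally negative. It carries two methoxy groups, the carbon C1 and the oxygen O5. C1 is a methylene carbon, and it also carries the oxygen of an acetate group. O5 is joined to O8, and O8 holds the hydrogen.

The step drawn here, read from left to right, is a 1,2-shift of a carbon group from boron to oxygen in the hydroperoxide adduct of a boronic ester or a borane, the kind of step met in its oxidation.

Now I list the bonds. C1-O5 forms. B4-O8 forms. C1-B4 breaks. O5-O8 breaks. That makes two bonds formed and two broken. I have four questions to settle. Do the two breaking bonds go at one pace? Does the new bond to O8 keep up with them? Does anything lie between reactant and product? Where on the path is the saddle point?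

I go to the transition state. The optimised structure has lengths of 2.12 Å for C1-O5 and 2.67 Å for B4-O8 and 1.89 Å for C1-B4 and 1.90 Å for O5-O8 at the transition state. I set beside these the starting values of the two breaking bonds, a C1-B4 distance of 1.65 Å at the reactant end of the path and an O5-O8 distance of 1.46 Å. What motion carries the system across? The calculation shows a single imaginary frequency of 565i cm-1. Of the stretching of the four forming and breaking bonds in the imaginary mode, O5-O8 makes up 53%.

How far has each bond come? By bond order is meant the Wiberg bond order in the IAO basis, by charge the IAO charge. The bond order of C1-B4 at the transition state, 0.45, and that of O5-O8, 0.49, are about the same. The bond order of C1-O5 at the transition state, 0.29, is larger than that of B4-O8, 0.04. I want the same thing as progress. C1-O5 has covered 26% of the way to its product bond order at the transition state, and B4-O8 has covered 2% of the way to its product bond order. On average the four forming and breaking bonds stand at 32% of their change in bond order, and this is an early transition state.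

Now the sequence. Along the path C1-B4 changes before B4-O8, and along the path B4-O8 lags behind O5-O8. The path runs in two stages through a single transition state, with no minimum between them.

Where does the electron density go as the oxygen pair separates? I check the two atoms at the ends of the change. O8 holds -0.45 e on O8 at the reactant end of the path, and then -0.79 e on O8 at the transition state. C1 holds -0.22 e on C1 at the reactant end of the path, and then -0.12 e on C1 at the transition state.

Only now do I ask about the height. Unless the sentence names something else, read every energy as electronic energy at B3LYP-D3(BJ)/ma-def2-SVP (with p functions on hydrogen) in a conductor-like polarizable continuum model of water and every barrier as measured from the reactant at its lowest located minimum; the geometries were optimised in that medium too. The calculation gives a barrier of 21.4 kcal/mol in electronic energy above the reactant at its lowest located minimum at B3LYP-D3(BJ)/ma-def2-SVP (with p functions on hydrogen) in a conductor-like polarizable continuum model of water. And where does the step end? The computed end point is a -88.5 kcal/mol reaction energy in electronic energy between the reactant and the product, each at its lowest located minimum at B3LYP-D3(BJ)/ma-def2-SVP (with p functions on hydrogen) in a conductor-like polarizable continuum model of water. B3LYP-D3(BJ)/ma-def2-SVP puts this step's barrier too low: on the same geometries ωB97M-V/def2-TZVP gives 33.0 kcal/mol.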